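I start with the bonds that change in `C1C[N+:6]([O-:2])=[CH:8]C1.c1coc([C:7]#[CH:4])c1>>c1coc([C:7]2=[CH:4][O:2][N:6]3CCC[C@@H:8]32)c1`. C8-C7 has to form, and O2-C4 has to form. As drawn, no bond breaks. C8-N6 drops to a single bond. C7-C4 is a triple bond on the left and a double bond on the right.

Now I place the atoms. On the left, C8 is double-bonded to N6, N6 carries the positive charge and O2 carries the negative one. N6 and C8 both belong to a five-membered ring. C7 carries the furan ring, and C4 is the terminal carbon with its hydrogen. So the product holds a new five-membered ring: C7, C4, O2, N6, C8. That ring is fused to the old one at C8-N6.

As drawn, from left to right, this step is a 1,3-dipolar cycloaddition of a nitrone to an alkyne.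

I move to the saddle point. There the reacting atoms form a ring of five atoms. The saddle point and the minima on both sides were optimised at B3LYP-D3(BJ)/def2-SVP, and every other level is a single point on those geometries. I have three questions. How high is the barrier at the geometry's own level? How much energy does the step release? What do the other levels give?

Here the level is B3LYP-D3(BJ)/def2-SVP in the gas phase, energies are told in electronic energy and a barrier is measured from the separated molecules, save where something else is named. For the climb to the saddle point, the calculation gives a barrier of 5.0 kcal/mol at B3LYP-D3(BJ)/def2-SVP in the gas phase, in electronic energy, above the separated molecules. The whole step comes out with a reaction energy of -52.8 kcal/mol at B3LYP-D3(BJ)/def2-SVP in the gas phase, in electronic energy, between the separate, relaxed molecules of the two sides.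

I keep the geometries and change the level. The next name differs by one term. Here the saddle point lies at a barrier of 12.2 kcal/mol at B3LYP/def2-SVP//B3LYP-D3(BJ)/def2-SVP in the gas phase, in electronic energy, above the separated molecules. For the whole step I get a reaction energy of -45.2 kcal/mol at B3LYP/def2-SVP//B3LYP-D3(BJ)/def2-SVP in the gas phase, in electronic energy, between the separate, relaxed molecules of the two sides. I write down the shift. From B3LYP-D3(BJ)/def2-SVP to B3LYP/def2-SVP//B3LYP-D3(BJ)/def2-SVP the barrier, counted from the separated molecules, rises by 7.2 kcal/mol; both barriers are in electronic energy in the gas phase.

One level remains, with another functional and another basis set. The computed climb is now a barrier of 8.3 kcal/mol at PBE0-D3(BJ)/def2-TZVP//B3LYP-D3(BJ)/def2-SVP in the gas phase, in electronic energy, above the separated molecules. The step as a whole has a reaction energy of -53.8 kcal/mol at PBE0-D3(BJ)/def2-TZVP//B3LYP-D3(BJ)/def2-SVP in the gas phase, in electronic energy, between the separate, relaxed molecules of the two sides. I close with this shift. From B3LYP-D3(BJ)/def2-SVP to PBE0-D3(BJ)/def2-TZVP//B3LYP-D3(BJ)/def2-SVP the barrier, counted from the separated molecules, rises by 3.3 kcal/mol; both barriers are in electronic energy in the gas phase.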